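`C[N:6]([CH:8]=[O:4])[SiH:5](C)C>>C/[N:6]=[CH:8]/[O:4][SiH:5](C)C`

`COC(OC)[C:8](=[O:4])[N:6](C)[SiH:5](C)C>>COC(OC)/[C:8]([O:4][SiH:5](C)C)=[N:6]\C`

As drawn, from left to right, either reaction is a 1,3-shift of a silyl group from nitrogen to oxygen.

The single change between the two structures sits on C8: the hydrogen member carries a hydrogen there, and the dimethoxymethyl member carries a dimethoxymethyl group, a carbon with two methoxy groups and one hydrogen on it. The hydrogen member starts from a formamide whose nitrogen, N6, bears a methyl group and a dimethylsilyl group. The dimethoxymethyl member starts from the matching amide of dimethoxyacetic acid, with those two groups on N6 as well. In both reactions the dimethylsilyl group passes from nitrogen to the carbonyl oxygen: the Si5-O4 bond forms and the Si5-N6 bond breaks. In the same step N6-C8 rises to a double bond and C8-O4 drops to a single bond. C8 keeps all three of its neighbours, so the changed group stands on an atom that neither gains nor gives up a bond partner, directly next to N6 and O4, the two atoms that trade the silicon. The products are silyl imidates, with the dimethylsilyl group on O4 and the methyl group still on N6.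

Which barrier is the lower is said only for gaps over 1.0 kcal/mol; both media are asked on one set of geometries, optimised in the gas phase; the barriers are told in electronic energy, all of them at B3LYP-D3(BJ)/def2-SVP; a barrier means, for both members, the height above the reactant at its lowest located minimum.

In the gas phase one finds a barrier of 20.0 kcal/mol for the hydrogen member and of 17.9 kcal/mol for the dimethoxymethyl member, a gap of 2.1 kcal/mol with the dimethoxymethyl member as the lower.

The hydrogen member comes to a barrier of 19.8 kcal/mol in a conductor-like polarizable continuum model of acetonitrile, the dimethoxymethyl member to one of 18.0 kcal/mol; the gap is 1.8 kcal/mol, and the lower barrier is the dimethoxymethyl member's.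

From the gas phase to the conductor-like model of acetonitrile the hydrogen member's barrier moves by -0.2 kcal/mol and the dimethoxymethyl member's by +0.1 kcal/mol; taken as the dimethoxymethyl member's barrier less the hydrogen member's, the gap is -2.1 kcal/mol in the gas phase and -1.8 kcal/mol in the conductor-like model of acetonitrile, a move of 0.3 kcal/mol.

Among 244 counted pairs that 171 reactions of the class form, the same change of medium moves a barrier by 0.8 kcal/mol in the median and a pair's gap by 0.2 kcal/mol, sizes without sign; eight of ten gaps move by 0.5 kcal/mol or less; 162 of the pairs have a gap that is called in the gas phase: in the conductor-like model of acetonitrile the order is kept in 152 of these, turned round in none and too close to call in 10; the count holds this pair too.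

With a further pair of the class in view, the estimate of the gap in the conductor-like model of acetonitrile is the gap in the gas phase, to within 0.5 kcal/mol in eight cases of ten; against a gap's 0.2 kcal/mol, a barrier's own median move is 0.8 kcal/mol: twice as much or more; these numbers leave aside how near the continuum model comes to the truth.

With 0.3 kcal/mol, the move of this pair's gap lies within the 0.5 kcal/mol that eight of ten keep; the order of the two holds, with the dimethoxymethyl member the lower in the gas phase as in the conductor-like model of acetonitrile.

How often such an estimate holds was counted on some computed cases of the class; for further cases it may hold less often.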